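`C/[CH:9]=[CH:7]/[CH:2]=[CH2:8].O=C1N(C2CC2)C(=O)[CH:6]=[CH:3]1`

One group is changed and nothing else: the methyl group on C9 of the diene `C=C/C=C/C` is replaced by a bromo group in the diene `C=C/C=C/Br`, while the partner `O=C1C=CC(=O)N1C1CC1` stays as it is. The methyl member runs as `C/[CH:9]=[CH:7]/[CH:2]=[CH2:8].O=C1N(C2CC2)C(=O)[CH:6]=[CH:3]1>>C[C@H:9]1[CH:7]=[CH:2][CH2:8][C@@H:3]2C(=O)N(C3CC3)C(=O)[C@H:6]12`, and the bromo member differs from it at that one position.

Where does the group sit relative to the reacting atoms? It stands directly on a reacting atom. C9 is one terminus of the diene, and C9-C6 forms there. At the other terminus, C8-C3 forms, and a ring of six atoms closes. C7-C9 and C8-C2 each drop to a single bond, C2-C7 rises to a double bond, and C3-C6 drops to a single bond.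

That leaves several things to establish. Does a change on a bond-forming atom alter the barrier, and in which direction? Does it reach only the new bond at C9, or also the one at the opposite terminus? Does the charge on C9 differ once the reaction is under way? And where does each member end?

Before any of this can be answered, the energy scale has to be fixed. What follows is electronic energy at ωB97M-V/def2-TZVP on geometries from B3LYP-D3(BJ)/def2-SVP in the gas phase wherever nothing else is named, with each barrier counted from the separated molecules. For the height of the barrier, the calculation finds that from the methyl member to the bromo member the barrier in electronic energy above the separated molecules at ωB97M-V/def2-TZVP//B3LYP-D3(BJ)/def2-SVP in the gas phase goes up by 2.7 kcal/mol, from 13.3 kcal/mol to 16.0 kcal/mol.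

What, then, do the two transition states look like? In each member the reacting atoms form a ring of six atoms, and the shape is exo. Any statement on how far a bond has come needs a yardstick: bond orders are Wiberg bond orders in the IAO basis and charges are IAO charges, at B3LYP-D3(BJ)/def2-SVP. Where does each transition state stand on its path? Computed for the pair, the transition state is early in both members.

The bond to ask about at once is C9-C6, at the atom that carries the group. Then comes C8-C3, at the other terminus. How far has each come in the two members, and what charges sit on the other reacting carbons? The calculation finds that the two members are about the same in the share of its change in bond order that C8-C3 has made, the share of its change in bond order that C9-C6 has made, the charge on C8, the charge on C3 and the charge on C6, all at the transition state.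

One reacting atom is still unaccounted for: C9 itself. What charge does it carry? Here the calculation separates the two members: the charge on C9 at the transition state of the methyl member, -0.06 e, is more positive than that at the transition state of the bromo member, -0.17 e.

Where does the step end? The products are `C[C@H:9]1[CH:7]=[CH:2][CH2:8][C@@H:3]2C(=O)N(C3CC3)C(=O)[C@@H:6]21` and `O=C1[C@H:6]2[C@H:3]([CH2:8][CH:2]=[CH:7][C@@H:9]2Br)C(=O)N1C1CC1`, each with a double bond between C7 and C2 and the group still on C9. As computed, the reaction energy in electronic energy between the separate, relaxed molecules of the two sides at ωB97M-V/def2-TZVP//B3LYP-D3(BJ)/def2-SVP in the gas phase for the methyl member, -47.7 kcal/mol, is higher than that for the bromo member, -52.3 kcal/mol.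

One question remains: what do the barriers look like at the level that supplied the geometries? In the calculation, the barrier in electronic energy above the separated molecules at B3LYP-D3(BJ)/def2-SVP in the gas phase for the methyl member, 5.9 kcal/mol, is lower than that for the bromo member, 8.9 kcal/mol.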